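The forecaster pictured a linear chain of carbon, nitrogen and sulfur swinging onto a bare triple bond and closing a ring in one move. Partner A is `COC(=O)[C:1]#[N+:5][S-:8]`, which bears C1, N5 and S8, and partner B is `[CH:7]#[CH:6]`, which bears C6 and C7. As drawn, C1 carries the ester group and is triple-bonded to N5, N5 bears the plus charge, and S8 at the end of the chain bears the minus charge. Partner B is two carbons, C6 and C7, joined by a triple bond, each with one hydrogen. Two bonds have to form: C1-C7 joins the ester-bearing carbon to one alkyne carbon, and S8-C6 joins the sulfur to the other. The product is a five-membered ring with nitrogen and sulfur side by side and the ester group on the carbon next to nitrogen.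

How hard should that be? The forecaster expected the electronic climb to be eased by a weakly bound dipole and a strongly stabilized ring product. It reasoned that two molecules locking into one ordered arrangement would lose freedom of movement and rotation. That loss should push the free-energy barrier well above the electronic one. The forecaster concluded that a strongly exergonic reaction and an easily bent dipole should place the transition state early with both forming bonds still long. The forecaster expected C1-C7 to be the shorter of the two forming bonds because it thought the carbon end of the dipole the more electrophilic and carbon the smaller atom. It reasoned that the larger and more diffuse sulfur would leave S8-C6 the longer one.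

Now the calculation. The path has a single stage. At the top of that path the saddle point carries a single imaginary frequency of 350i cm-1. For the energies, energies are given in free energy (harmonic, 1 M) at ωB97M-V/def2-TZVP//B3LYP-D3(BJ)/def2-SVP in the gas phase, unless something else is named, and a barrier is counted from the separated molecules. For the whole change from the two molecules to the ring, the calculation has a reaction energy in free energy (harmonic, 1 M) between the separate, relaxed molecules of the two sides at ωB97M-V/def2-TZVP//B3LYP-D3(BJ)/def2-SVP in the gas phase that comes to -81.8 kcal/mol. In plain electronic terms the climb comes out as a 2.7 kcal/mol barrier in electronic energy above the separated molecules at B3LYP-D3(BJ)/def2-SVP in the gas phase. Across several methods, the barrier in free energy (harmonic, 1 M) above the separated molecules in the gas phase, always with the saddle point and the minima on both sides as optimised at B3LYP-D3(BJ)/def2-SVP, comes to 11.3 kcal/mol at B3LYP-D3(BJ)/def2-SVP, 16.2 kcal/mol at B3LYP/6-31G(d), 14.6 kcal/mol at M06-2X/6-31G(d), 16.8 kcal/mol at ωB97X-D/6-311+G(d,p) and 15.9 kcal/mol at ωB97M-V/def2-TZVP. The blind forecast of 21.0 kcal/mol for the barrier in free energy (harmonic, 1 M) above the separated molecules at ωB97M-V/def2-TZVP//B3LYP-D3(BJ)/def2-SVP in the gas phase lies 5.1 kcal/mol over the calculated value.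

On to the geometry. For scale, the finished ring has C1-C7 measuring 1.43 Å at the product end of the path and S8-C6 measuring 1.73 Å. At the saddle point the calculation has C1-C7 measuring 2.25 Å at the transition state. The forecast of 2.30 Å for C1-C7 is 0.05 Å longer than the calculated value and counts as a hit. On the sulfur side the optimised structure has S8-C6 measuring 2.88 Å. The forecast of 2.55 Å for S8-C6 is 0.33 Å shorter than the calculated value.

What does each partner bring to the meeting? Partner A has the HOMO of partner A at -6.5 eV at B3LYP-D3(BJ)/def2-SVP and the LUMO of partner A at -2.4 eV at B3LYP-D3(BJ)/def2-SVP. Partner B has the HOMO of partner B at -8.0 eV at B3LYP-D3(BJ)/def2-SVP and the LUMO of partner B at 1.0 eV at B3LYP-D3(BJ)/def2-SVP. On the matching of these orbitals, the gap from the HOMO of partner B to the LUMO of partner A at B3LYP-D3(BJ)/def2-SVP, 5.6 eV, is smaller than the gap from the HOMO of partner A to the LUMO of partner B at B3LYP-D3(BJ)/def2-SVP, 7.5 eV. Bending the partners into shape is the next bill: the electronic distortion energy of partner A at B3LYP-D3(BJ)/def2-SVP in the gas phase, 11.1 kcal/mol, is larger than that of partner B, 3.6 kcal/mol. Set against that cost stands an electronic interaction energy of -12.1 kcal/mol between the two distorted partners at the transition state at B3LYP-D3(BJ)/def2-SVP in the gas phase.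

How much does a solvent matter for the climb? Going from the gas phase to the SMD (solvation model based on density) continuum model of acetonitrile at B3LYP-D3(BJ)/def2-SVP, in electronic energy, raises the barrier, counted from the separated molecules, by 2.0 kcal/mol. Going from the gas phase to the SMD (solvation model based on density) continuum model of toluene at B3LYP-D3(BJ)/def2-SVP, in electronic energy, raises the barrier, counted from the separated molecules, by 1.4 kcal/mol.

Last, the bonds themselves. The charges are IAO charges and the bond orders are of Wiberg's kind, in the IAO basis, at B3LYP-D3(BJ)/def2-SVP. The saddle point has a bond order of 0.24 for C1-C7 at the transition state and a bond order of 0.19 for S8-C6. The multiple bonds of the two partners show a bond order of 2.13 for C1-N5 and a bond order of 2.72 for C7-C6. C1-C7 has covered 19% of the way to its product bond order and S8-C6 has covered 15% of the way to its product bond order. On average the two forming bonds stand at 17% of their change in bond order, with a synchronicity of 0.89 at the transition state. The blind forecast that the transition state would be early holds: the saddle point is early.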